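`C=C/[CH:1]=[CH:3]\[CH:2]=[CH:4]/[CH2:5]C1CCC1>>C=C[CH2:1]/[CH:3]=[CH:2]\[CH:4]=[CH:5]\C1CCC1`

`C=C/[CH:1]=[CH:3]\[CH:2]=[CH:4]/[CH2:5]F>>C=C[CH2:1]/[CH:3]=[CH:2]\[CH:4]=[CH:5]\F`

The two reactions drawn here belong to one class: read from left to right, each is a [1,5]-sigmatropic hydrogen shift.

The cyclobutyl member and the fluoro member share one open chain of seven carbons carrying three double bonds, each pair of them separated by one single bond. At one end stands a vinyl group, joined to C1. From there the chain runs through C3, C2 and C4 to C5, the saturated carbon at the other end, which carries H5. The bond changes read the same for both members: H5-C5 breaks and H5-C1 forms, so H5 moves along the chain from C5 to C1. Along the carbons, C3-C1 drops to a single bond and C4-C2 drops to a single bond, while C2-C3 rises to a double bond and C5-C4 rises to a double bond. One group differs, and it stands directly on C5, the atom that gives up H5: a cyclobutyl group in the cyclobutyl member, a fluorine atom in the fluoro member. The cyclobutyl group is a saturated ring of four carbons. Nothing enters and nothing leaves, so each product is an isomer of its starting material. In each product C1 is a methylene carbon between the vinyl group and C3, and the varied group stands on a double-bonded carbon, C5.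

The zero of both barriers is the reactant at its lowest located minimum; no structure is optimised anew for the other kind of energy: geometries and harmonic frequencies are those of B3LYP-D3(BJ)/def2-SVP; no lower barrier is named where the two lie within 1.0 kcal/mol; the barriers are given at B3LYP-D3(BJ)/def2-SVP, in the gas phase, all of them; zero-point-corrected means that the zero-point energy of the harmonic vibrations is added to the electronic energy.

In electronic energy one finds a barrier of 39.7 kcal/mol for the cyclobutyl member and of 37.2 kcal/mol for the fluoro member; the gap is 2.5 kcal/mol, and the lower barrier is the fluoro member's.

In the zero-point-corrected energy the calculation gives 36.2 kcal/mol for the cyclobutyl member and 33.8 kcal/mol for the fluoro member; the fluoro member's is the lower by 2.4 kcal/mol.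

From electronic energy to the zero-point-corrected energy the cyclobutyl member's barrier moves by -3.5 kcal/mol and the fluoro member's by -3.4 kcal/mol; the gap, the fluoro member's barrier less the cyclobutyl member's, goes from -2.5 kcal/mol to -2.4 kcal/mol: a move of 0.1 kcal/mol.

For the 243 pairs counted in this class, which 139 reactions make up, by size, the median move is 3.2 kcal/mol for a barrier and 0.1 kcal/mol for a gap, and eight gaps of ten move by 0.2 kcal/mol or less; of the 113 pairs whose gap is called in electronic energy, the order in the zero-point-corrected energy is the same in 110, the reverse in none and too close to call in 3; this pair is among those counted.

Should a further pair of this class come up, take the gap in electronic energy as the estimate of the gap in the zero-point-corrected energy, usually to within 0.2 kcal/mol; the barriers themselves move at least twice as far: 3.2 kcal/mol in the median against 0.1 kcal/mol; these numbers are on the change of the kind of energy alone, not on how true the harmonic treatment is.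

For this pair the gap's move is 0.1 kcal/mol: within the 0.2 kcal/mol that covers eight cases of ten; the order of the two holds, with the fluoro member the lower in electronic energy as in the zero-point-corrected energy.

How often such an estimate holds was counted on some computed cases of the class; for further cases it may hold less often.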